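On seeing `C[C@H:8](C1CC1)/[CH:9]=[CH:6]\[CH:7]=[CH2:1]` next to `C/[C:8](C1CC1)=[CH:9]/[CH:6]=[CH:7]\[CH3:1]`, the forecaster thought of a hydrogen wandering from one end of a diene to the other. The drawn structures say this much. H8 sits on C8, a carbon that also bears a methyl group and a cyclopropyl group. C8 is joined to C9, and the chain runs on through C6 and C7 to the terminal methylene carbon C1. H8-C8 breaks and H8-C1 forms. C8-C9 rises to a double bond and C9-C6 drops to a single bond. C6-C7 rises to a double bond and C7-C1 drops to a single bond.

How high would the climb be? The forecaster reasoned that the cost should come from bending the diene into a ring and from partly breaking the bond between carbon and hydrogen. It thought that the two alkyl groups on C8 would stabilise whatever character develops on that carbon at the saddle point. The barrier was therefore expected to lie somewhat below that of an unsubstituted diene.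

Where would the hydrogen sit? The forecaster argued that the product should be the more stable side, since its new double bond at C8 would be more substituted and would conjugate with the cyclopropyl group. From this it inferred that the breaking bond should be stretched somewhat less than the forming bond is long. The forecaster judged that the hydrogen would still be roughly midway, and its guess for the position of the transition state was central.

What has to be known before any of this can be weighed? To begin with, whether the stationary point is a true saddle point for this motion. The optimised structure has a single imaginary frequency of 1549i cm-1. Which atoms move in that mode? In it, H8-C1 makes up 48% of the stretching of the two forming and breaking bonds in the imaginary mode, and H8-C8 makes up 52% of the stretching of the two forming and breaking bonds in the imaginary mode.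

Next, the distances. How long is the new contact of the hydrogen to the methylene carbon? The saddle point shows an H8-C1 distance of 1.43 Å at the transition state. For this forming bond, the forecast of 1.50 Å for H8-C1 came out 0.07 Å too long, which counts as a hit. And the bond that is being given up? Computed, it comes out as an H8-C8 distance of 1.44 Å. The forecast of 1.40 Å for H8-C8 came out 0.04 Å too short, which counts as a hit.

Lengths alone do not say how much bonding is left, so a measure of bonding is needed, and its definition has to be fixed: charges are IAO charges and bond orders are Wiberg bond orders in the IAO basis, at B3LYP-D3(BJ)/def2-SVP. By that measure H8-C1 has made 48% of its change in bond order at the transition state, and H8-C8 has made 52% of its change in bond order. Along the carbon chain the calculation finds C8-C9 with a bond order of 1.31 and C9-C6 with a bond order of 1.48. The other pair reads as C6-C7 with a bond order of 1.43 and C7-C1 with a bond order of 1.40. On the position of the saddle point along the path, the blind forecast that the transition state would be central holds: the saddle point is central.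

What remains is the height, and an energy means nothing until its convention is named. Here barriers are counted from the reactant at its lowest located minimum; unless something else is named they are given in electronic energy, in the gas phase, at ωB97M-V/def2-TZVP//B3LYP-D3(BJ)/def2-SVP. For the overall balance the result is a reaction energy of -2.8 kcal/mol in electronic energy between the separate, relaxed molecules of the two sides at ωB97M-V/def2-TZVP//B3LYP-D3(BJ)/def2-SVP in the gas phase. The climb itself is a barrier in electronic energy above the reactant at its lowest located minimum at ωB97M-V/def2-TZVP//B3LYP-D3(BJ)/def2-SVP in the gas phase that comes to 38.1 kcal/mol. Against that number, the blind forecast of 32.0 kcal/mol for the barrier in electronic energy above the reactant at its lowest located minimum at ωB97M-V/def2-TZVP//B3LYP-D3(BJ)/def2-SVP in the gas phase came out 6.1 kcal/mol too low.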